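Student: How does this ylide join onto the imine, and how high is the barrier on the way?

Tutor: Let us start with the drawing and take it slowly. The step as drawn is `C/[N+:6]([CH2-:4])=[CH:7]/C#N.COC[N:8]=[CH2:1]>>COC[N:8]1[C@H:7](C#N)[N:6](C)[CH2:4][CH2:1]1`. In the ylide, `C/[N+:6]([CH2-:4])=[CH:7]/C#N`, N6 sits in the middle with a positive formal charge and a methyl group. On one side of it stands C4, a methylene end with a negative formal charge; on the other stands C7, which carries one hydrogen and the cyano group. In the imine, `COC[N:8]=[CH2:1]`, N8 carries the methoxymethyl group and is double-bonded to the methylene carbon C1.

Now read across the arrow. Two bonds form, C7-N8 and C4-C1, and N8-C1 and N6-C7 each drop to a single bond. The drawn product, `COC[N:8]1[CH2:1][CH2:4][N:6](C)[C@H:7]1C#N`, is a five-membered ring with two nitrogens and three carbons, and it holds no formal charges. Inside that ring, C7 stands between N6 and N8 and keeps its cyano group, while the methyl group stays on N6 and the methoxymethyl group stays on N8.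

The step drawn here, read from left to right, is a 1,3-dipolar cycloaddition of an azomethine ylide to an imine.

The transition state in the calculation has the endo shape: the methoxymethyl group on N8, the imine's nitrogen, points to the side of N6, the dipole's middle atom.

For the numbers we need two conventions. The setting, unless another is named: electronic energy, B3LYP-D3(BJ)/def2-SVP, the gas phase, with a barrier measured from the complex of the two partners. The bond orders are of Wiberg's kind, in the IAO basis.

With those in hand, we can take the path from the reactant end. Where does the transition state lie? The transition state lies at 42% of the stretch of the path in which the bonds change. Look now at the two new bonds, C7-N8 and C4-C1, with one length and one bond order for each. 42% into the stretch of the path in which the bonds change, the electronic energy at B3LYP-D3(BJ)/def2-SVP in the gas phase stands at 8.9 kcal/mol above the complex of the two partners; C7-N8 is 2.35 Å long (bond order 0.26), C4-C1 is 2.13 Å long (0.44).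

How high is the barrier? The climb comes out as an 8.9 kcal/mol barrier above the complex of the two partners, in electronic energy at B3LYP-D3(BJ)/def2-SVP in the gas phase. Beside it stands a 9.8 kcal/mol barrier above the complex of the two partners, in electronic energy at ωB97M-V/def2-TZVP//B3LYP-D3(BJ)/def2-SVP in the gas phase.

How far have the two forming bonds come at the transition state? At the transition state the two forming bonds stand, on average, at 34% of their change in bond order; under 40% counts as early and over 60% as late, so it is early; the per cent of the stretch measures something else, the place on the way. The path has a single stage.

Now take the same two bonds, C7-N8 and C4-C1, on the other side of the barrier. 97% into the stretch of the path in which the bonds change, the electronic energy at B3LYP-D3(BJ)/def2-SVP in the gas phase stands at 28.0 kcal/mol below the complex of the two partners; C7-N8 is 1.56 Å long (bond order 0.90), C4-C1 is 1.58 Å long (0.96). From the point at 97% of that stretch the energy has 11.0 kcal/mol yet to fall to the minimum at the product end of the path. The calculation gives a reaction energy of -39.0 kcal/mol between the minima at the two ends of the path, in electronic energy at B3LYP-D3(BJ)/def2-SVP in the gas phase.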